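Across `COC[C:2]1=[CH:9][C@H:6](c2ccccc2)[N:4]=[N:5][CH2:1]1>>COC[C:2](/[CH:9]=[CH:6]/c1ccccc1)=[CH2:1].[N:4]#[N:5]`, two bonds have to break, C6-N4 and C1-N5, and no pair of atoms that starts apart has to bond. The step drawn here, read from left to right, is a retro-Diels-Alder loss of dinitrogen from a 3,6-dihydropyridazine to a diene. The heterocycle of the reactant is six-membered and holds two adjacent nitrogen atoms. In this ring, a double bond joins N4 to N5 and another joins C2 to C9, while N4 is bonded to C6 and N5 to C1. C1 is a methylene carbon, and C2 carries a methoxymethyl group. C6 carries a phenyl group and one hydrogen, and it is the stereocentre of the reactant. The product side has two molecules. One is dinitrogen, made of N4 and N5 alone, with neither atom bonded to carbon. The other is an open-chain diene, whose four former ring carbons form a chain with C1 and C6 as its ends and C2 and C9 as its inner atoms. C1 is now a terminal methylene carbon, and C6 is an alkene carbon and no stereocentre. C6-C9 rises to a double bond, drawn trans, with C2 and the phenyl group on opposite sides. C2-C1 rises to a double bond in the same step, C9-C2 drops to a single bond, and N5-N4 rises to a triple bond. Energies, geometries and harmonic frequencies alike come from B3LYP-D3(BJ)/def2-SVP, gas phase; the class is one in which one molecule becomes two; each reaction energy is the difference between the separate, relaxed molecules of the two sides: what the product side has, less what the reactant side has; each species counts as an ideal gas at 1 atm, 298.15 K. The correction of this step is -13.5 kcal/mol: its reaction energy is -37.0 kcal/mol in electronic energy and -50.5 kcal/mol in free energy. By itself the entropy term is -11.8 kcal/mol: each of the two products has translation and rotation of its own, where the one reactant had a single share; beside the entropy term stands -1.7 kcal/mol of zero-point energy and thermal enthalpy. Over 8,144 computed steps of every class in which one molecule becomes two (up to 24 non-hydrogen atoms), the correction has a median of -15.1 kcal/mol, and four in five lie between -17.1 kcal/mol and -13.3 kcal/mol; a step of an unknown class can go by this: take 15.1 kcal/mol off its electronic reaction energy, give or take 2.0 kcal/mol. That margin comes from the steps counted, most of which lose a small molecule, and does not hold for every class: many steps that split a molecule take off about 18 kcal/mol. Within the class, over 345 counted steps, the correction has its median at -14.8 kcal/mol; -15.4 kcal/mol to -14.1 kcal/mol holds four of five; the step told here stands over that range. Knowing the class sharpens the estimate: take 14.8 kcal/mol off the electronic reaction energy of a further step to reach the one in free energy, margin 0.7 kcal/mol, as far as that range reaches from the median; a margin here is on the correction alone, not on the reaction energy's own accuracy. On this step, by the count of molecules alone, -37.0 kcal/mol less 15.1 kcal/mol gives -52.1 kcal/mol, 1.6 kcal/mol from the computed -50.5 kcal/mol: inside the count's margin of 2.0 kcal/mol. With the class known, -37.0 kcal/mol less 14.8 kcal/mol comes to -51.8 kcal/mol, which leaves 1.3 kcal/mol to the computed -50.5 kcal/mol, outside the class's margin of 0.7 kcal/mol; on this step the class's rule is the closer of the two.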